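`O[C:2](O)=[O:6].C=[C:1]=[C:3]=O`

Which bonds have to be made and broken between C2, C1, O6 and C3? You read them off the reaction as drawn: `O[C:2](O)=[O:6].C=[C:1]=[C:3]=O>>C=[C:1]1[C:3](=O)[O:6][C:2]1(O)O`. A carbon-carbon bond forms, a carbon-oxygen bond forms, a carbon-carbon double bond becomes a single bond and a carbon-oxygen double bond becomes a single bond: this step and the other members of its class, steps that start from two molecules, taken from a public data set and computed anew, share this pattern of bonds. In the steps of one class the same bonds change and the same ones share an atom; the members have at most 10 non-hydrogen atoms.

What are you looking at? One molecule is carbonic acid: its central carbon, C2, carries two hydroxyl groups and a double bond to O6. The other is propadienone, an unbranched chain of three carbons capped by an oxygen: a methylene end is double-bonded to C1, C1 is double-bonded to C3, and C3 is double-bonded to its oxygen. C1 and C3 carry no hydrogen. Where do the two molecules join? C2-C1 forms between the carbon of the acid and the central carbon of the chain, and O6-C3 forms between the acid's doubly bonded oxygen and the carbon that carries the chain's oxygen. C3-C1 drops to a single bond, and C2-O6 drops to a single bond. What is new in the product? A four-membered ring of C1, C3, O6 and C2. C2 now bears two hydroxyl groups, the ring oxygen O6 and C1; C1 bears an exocyclic methylene group; C3 is a carbonyl carbon bonded to O6.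

The geometries come from B3LYP-D3(BJ)/def2-SVP; the barriers, electronic energies in the gas phase, count from the separated molecules. -1.2 kcal/mol: by so much this step's barrier moves from B3LYP-D3(BJ)/def2-SVP, 26.0 kcal/mol, to ωB97M-V/def2-TZVP, 24.8 kcal/mol. Over 193 steps of the class, computed alike, that change has a median of +1.0 kcal/mol; its middle eight tenths run from -0.5 kcal/mol to +3.1 kcal/mol: this step lies under the lower end of that span. A median move of +1.0 kcal/mol is less than the scatter around it: the allowance counts for more than the median; the barrier at ωB97M-V/def2-TZVP of a next step computed alike is estimated by its barrier at B3LYP-D3(BJ)/def2-SVP with the class's median added, give or take 2.1 kcal/mol: it held in eight of ten or more of these steps. This step's own barriers, 26.0 kcal/mol at B3LYP-D3(BJ)/def2-SVP and 24.8 kcal/mol at ωB97M-V/def2-TZVP, differ by 1.2 kcal/mol; once the median is added the distance is 2.2 kcal/mol (the sum: 27.0 kcal/mol): outside the allowance; for this one step adding the median widens the miss. This step is one of the 193 steps counted.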